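How high is the barrier of this step, and what does that number become in each kind of energy?

In `CC[c:4]1[cH:2][cH:6][cH:8]o1` the ethyl group sits on C4, a ring carbon next to the oxygen, and C8, on the other side of that oxygen, carries hydrogen. In `C/[N:7]=[CH:1]/C1CC1` C1 bears the cyclopropyl group and N7 bears the methyl group. The step as drawn is `CC[c:4]1o[cH:8][cH:6][cH:2]1.C/[N:7]=[CH:1]/C1CC1>>CC[C@@:4]12O[C@@H:8]([CH:6]=[CH:2]1)[N:7](C)[C@@H:1]2C1CC1`.

The step drawn here, read from left to right, is a hetero-Diels-Alder reaction of a diene with a heterodienophile.

Two bonds form, C4-C1 and C8-N7. C2-C6 rises to a double bond. C1-N7 drops to a single bond, C4-C2 drops to a single bond, and C6-C8 drops to a single bond. The product keeps the ring oxygen as a bridge between C4 and C8. The reacting atoms form a ring of six atoms at the transition state, on the exo path.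

From the structures one would expect the furan ring to be a reluctant diene because it should give up its ring stabilisation at the saddle point. The forecaster reasoned that C1 and N7 carry no withdrawing group, and that orbital matching with the ring would be poor. Both features should push the barrier up. The forecaster reasoned that two new single bonds would release energy, but it thought that the lost ring stabilisation and the oxygen-bridged bicycle would take much of that back. It expected the product to lie below the separated molecules.

Energies are given in electronic energy at ωB97M-V/def2-TZVP//B3LYP-D3(BJ)/def2-SVP in the gas phase and a barrier is counted from the separated molecules, unless something else is named. The calculation finds a barrier of 30.1 kcal/mol at ωB97M-V/def2-TZVP//B3LYP-D3(BJ)/def2-SVP in the gas phase, in electronic energy, above the separated molecules. The blind forecast of 29.0 kcal/mol for the barrier in electronic energy above the separated molecules at ωB97M-V/def2-TZVP//B3LYP-D3(BJ)/def2-SVP in the gas phase lies 1.1 kcal/mol under the calculated value and counts as a hit.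

Zero-point energy is the first kind beyond the bare electronic energy, and it brings a barrier of 31.5 kcal/mol at ωB97M-V/def2-TZVP//B3LYP-D3(BJ)/def2-SVP in the gas phase, in electronic energy with zero-point energy, above the separated molecules. Enthalpy comes next, with a barrier of 30.7 kcal/mol at ωB97M-V/def2-TZVP//B3LYP-D3(BJ)/def2-SVP in the gas phase, in enthalpy, above the separated molecules.

The free energy of activation is the gap in free energy between the saddle point and the reactants in their standard state. The harmonic treatment gives a barrier of 45.5 kcal/mol at ωB97M-V/def2-TZVP//B3LYP-D3(BJ)/def2-SVP in the gas phase, in free energy (harmonic, 1 atm), above the separated molecules. Treating the low modes after Grimme leads to a barrier of 45.8 kcal/mol at ωB97M-V/def2-TZVP//B3LYP-D3(BJ)/def2-SVP in the gas phase, in free energy (low modes after Grimme, 1 atm), above the separated molecules. A change of standard state in the harmonic treatment brings a barrier of 43.6 kcal/mol at ωB97M-V/def2-TZVP//B3LYP-D3(BJ)/def2-SVP in the gas phase, in free energy (harmonic, 1 M), above the separated molecules. For the low modes after Grimme, the same change of standard state brings a barrier of 43.9 kcal/mol at ωB97M-V/def2-TZVP//B3LYP-D3(BJ)/def2-SVP in the gas phase, in free energy (low modes after Grimme, 1 M), above the separated molecules.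

Where does the step lead? The path closes with a reaction energy of 2.0 kcal/mol at ωB97M-V/def2-TZVP//B3LYP-D3(BJ)/def2-SVP in the gas phase, in electronic energy, between the minima at the two ends of the path. The same path carries a reaction energy of 7.6 kcal/mol at B3LYP-D3(BJ)/def2-SVP in the gas phase, in electronic energy, between the minima at the two ends of the path. The step has a reaction energy of -2.5 kcal/mol at ωB97M-V/def2-TZVP//B3LYP-D3(BJ)/def2-SVP in the gas phase, in electronic energy, between the separate, relaxed molecules of the two sides. The blind forecast of -7.0 kcal/mol for the reaction energy in electronic energy between the separate, relaxed molecules of the two sides at ωB97M-V/def2-TZVP//B3LYP-D3(BJ)/def2-SVP in the gas phase lies 4.5 kcal/mol under the calculated value.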